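`[N-:3]=[N+:9]=[O:4].O=C1C=CC(=O)N1C[CH:8]=[CH2:6]`

Which bonds have to be made? O4-C8 and N3-C6, and you can read both off the reaction as drawn: `[N-:3]=[N+:9]=[O:4].O=C1C=CC(=O)N1C[CH:8]=[CH2:6]>>O=C1C=CC(=O)N1C[C@H:8]1[O:4][N:9]=[N:3][CH2:6]1`. The step drawn here, read from left to right, is a 1,3-dipolar cycloaddition of nitrous oxide to an alkene. Now take the two molecules in turn. What does nitrous oxide look like? It is a chain of three atoms, drawn with the negative charge on N3 at one end, the positive charge on N9 in the middle and O4 at the other end, with a double bond on each side of N9. And the alkene? Its double bond joins C6, a bare methylene end, to C8, which bears one hydrogen and a methylene group. That methylene group leads to the nitrogen of a five-membered imide ring with two carbonyl groups. Does any bond break outright? No: C8-C6 drops to a single bond, and O4-N9 drops to a single bond. At the saddle point the reacting atoms form a ring of five atoms. What is new in the product? A five-membered ring closed through O4 and C6, with a double bond between N3 and N9 and no formal charges; C8 is now a stereocentre bearing O4, and C6 bears N3 and two hydrogens.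

The geometries come from B3LYP-D3(BJ)/def2-SVP; the barriers, electronic energies in the gas phase, count from the separated molecules. -4.7 kcal/mol: by so much this step's barrier moves from B3LYP/def2-SVP, 26.4 kcal/mol, to B3LYP-D3(BJ)/def2-SVP, 21.7 kcal/mol. Of its class 79 steps are computed alike: for them that move has a median of -5.7 kcal/mol, and eight of ten lie between -6.5 kcal/mol and -4.7 kcal/mol: this step lies at the upper edge of that span. What carries over to a next step computed alike is the barrier at B3LYP/def2-SVP plus the class's median, with an allowance of 1.0 kcal/mol, as an estimate of the barrier at B3LYP-D3(BJ)/def2-SVP: of the steps counted, eight of ten or more bear that out. With nothing added this step's barriers at B3LYP/def2-SVP and at B3LYP-D3(BJ)/def2-SVP lie 4.7 kcal/mol apart; adding the median gives 20.7 kcal/mol and leaves 1.0 kcal/mol: within the allowance. This step is one of the 79 steps counted.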